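Student: Which bonds change in this step, and what can I read off the drawing?

Tutor: Begin with the groups beside the atoms that react, all of them in the drawing: `N#C[C:5]1=[CH:1][C@@H:9]2[C:2](c3ccccc3)=[CH:7][C@H:4]1[CH2:8][CH2:6]2>>N#C[c:5]1[cH:4][cH:7][c:2](-c2ccccc2)[cH:9][cH:1]1.[CH2:6]=[CH2:8]`. As drawn, from left to right, this step is a retro-Diels-Alder loss of an alkene from a bicyclooctadiene to an arene. The cyano group sits on C5, which is bonded to C4, and the phenyl group sits on C2, which is bonded to C9. C4 and C9 each carry one hydrogen, and C6 and C8 are methylene carbons with no substituent.

Now take the left side. It is one molecule with eight ring carbons in a bicyclic frame: two bridgeheads, C4 and C9, joined by three two-carbon bridges. One bridge holds the double bond C1-C5, another holds the double bond C7-C2, and the third is the saturated link C6-C8.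

The right side has two molecules. One is a benzene ring whose cyano and phenyl groups stand para to each other. The other is ethene, made of C6 and C8 alone.

Two bonds break, C4-C8 and C9-C6, and C6-C8 rises to a double bond. The carbons C1, C2, C4, C5, C7 and C9 make up the new benzene ring. C4-C7, C4-C5, C2-C9 and C9-C1, single as drawn on the left, gain double-bond character. C7-C2 and C1-C5, double as drawn on the left, become bonds of that ring.

The level is B3LYP-D3(BJ)/def2-SVP in the gas phase, for geometries and harmonic frequencies too; for both reaction energies the reactant side's energy is taken off the product side's: a difference between the separate, relaxed molecules of the two sides; throughout this class one molecule becomes two. This step's reaction energy: 0.9 kcal/mol in electronic energy, -3.8 kcal/mol with zero-point energy; the correction is -4.7 kcal/mol. Zero-point energy is what vibrations hold even at absolute zero; two molecules made from one have fewer vibrations together than the one had. Taking every class together, over 8,144 computed steps in which one molecule becomes two, none larger than 24 non-hydrogen atoms, the corrections centre on a median of -3.8 kcal/mol, with four in five between -5.0 kcal/mol and -2.4 kcal/mol; so a step of no known class is estimated by its electronic reaction energy less 3.8 kcal/mol, with 1.4 kcal/mol as the margin. In this one class 149 steps are counted: median correction -4.4 kcal/mol, four fifths of them between -4.9 kcal/mol and -3.6 kcal/mol; this step lies inside that range. The reaction energy with zero-point energy of a further step of this class is estimated by its electronic reaction energy less 4.4 kcal/mol, the margin being 0.8 kcal/mol (how far that range reaches from its median); it is the correction's spread that the margin measures: how accurate the reaction energy is at this level is another matter. For this step the count of molecules alone leads to -2.9 kcal/mol, the calculation to -3.8 kcal/mol: a gap of 0.9 kcal/mol, inside the count's margin of 1.4 kcal/mol. The class's rule yields 0.9 kcal/mol less 4.4 kcal/mol, that is -3.5 kcal/mol, and leaves 0.3 kcal/mol to the computed -3.8 kcal/mol: inside the class's margin of 0.8 kcal/mol; here the class's rule comes nearer.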